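Let us begin with what we have drawn on the board: `O=C(OC[CH:6]=[CH2:9])c1cnccn1.C1CCC([C:3]#[N+:1][O-:7])CC1>>O=C(OC[C@H:6]1[CH2:9][C:3](C2CCCCC2)=[N:1][O:7]1)c1cnccn1`. On the left stands the substrate. Its terminal alkene is made of C6 and C9, with C9 as the terminal methylene. C6 carries a methylene that ties it to the ester oxygen, and the ester carbonyl sits on a six-membered ring with two nitrogens. Next to it we have the cyclohexyl nitrile oxide. There C3 carries the cyclohexyl group and is drawn triple-bonded to N1, which bears a formal plus charge and is bonded to O7, which bears a formal minus charge. Now the right-hand side. Two bonds form: C9-C3 and C6-O7. In the product C9-C6 is drawn as a single bond and C3-N1 as a double bond. The product holds a new five-membered ring.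

As drawn, the step is a cycloaddition of a nitrile oxide to a terminal alkene.

Let us recall how this looked before any calculation. The forecaster was shown the drawings, the bonds that change, the method and the questions, and no number. The forecaster reasoned that the alkene would be essentially unactivated. It reasoned that a methylene between C6 and the ester group would leave only a mild inductive pull on the alkene. The forecaster judged the bent geometry of the dipole cheap to reach, and it thought the product strongly stabilised. The forecaster reasoned that dipoles of this kind should react readily with simple alkenes. It argued that dispersion attraction between the partners would lower the barrier further in the gas phase. For the transition state, the forecaster expected C9-C3 to be the shorter of the two forming bonds, because the terminal C9 should be unhindered. It reasoned that C6-O7 would stay longer, because C6 should be more hindered and the oxygen end should form its bond later.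

Now we bring in the calculation. Both geometries and energies were obtained with the neural network potential OrbMol v2. The potential mimics ωB97M-V/def2-TZVPD. A small network trained on related steps at the potential's target DFT level corrected both geometries and energies. Gas-phase electronic energy is meant, counted from the separated molecules.

How high is the climb? The calculation yields a 9.2 kcal/mol barrier. The blind guess of 10.0 kcal/mol for the barrier lay 0.8 kcal/mol too high. For the whole step we note a reaction energy that comes to -51.5 kcal/mol between the separated, relaxed molecules of the two sides. The barrier belongs to one initial conformer.

Let us look at the new ring. In the product we read off a C9-C3 distance of 1.50 Å at the path's end and a C6-O7 distance of 1.44 Å at the path's product end.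

What about the saddle point? Bond orders (Wiberg) and charges are from GFN2-xTB. The two new bonds appear there as C9-C3 with a bond order of 0.27 in the transition structure and C6-O7 with a bond order of 0.19. Next to these we write C9-C6 with a bond order of 1.69, C3-N1 with a bond order of 2.11 and N1-O7 with a bond order of 1.36.

Finally we write the distances on the board. The carbon-carbon contact comes out as a C9-C3 distance of 2.15 Å in the transition structure. The guess of 2.25 Å for C9-C3 ended up 0.10 Å too long. The carbon-oxygen contact comes out as a C6-O7 distance of 2.27 Å at the saddle point. The guess of 2.42 Å for C6-O7 lay 0.15 Å too long.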